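Let us start with the drawing, because everything you need at the outset is in it. The reactant is `Cc1cocn1`, or with labels on the reacting atoms `Cc1co[cH:6][n:9]1`. You see a ring of five atoms holding one oxygen and one nitrogen. C6 is the ring carbon that sits between these two heteroatoms, and it carries the hydrogen H6. N9 is its direct neighbour in the ring and carries no hydrogen at all. On the other side of N9 stands the ring carbon that bears the methyl group.

Now look at the product, `Cc1c[o+][c-:6][nH:9]1`. What is different? The former H6 sits on N9, C6 is drawn with a negative formal charge and the ring oxygen beside it with a positive one. Two bonds are involved. C6-H6 breaks. N9-H6 forms. C6 and N9 are bonded to each other, so the hydrogen moves from one atom to its immediate neighbour, and the reacting atoms C6, H6 and N9 make a ring of three atoms at the transition state.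

That leaves you with questions that the drawing cannot answer. How high is the barrier? Where on the path does the transition state lie? How do the two bonds to H6 stand relative to each other there?

We need two conventions for what comes next. On the energies, what follows is electronic energy at B3LYP-D3(BJ)/def2-SVP in the gas phase wherever nothing else is named, with each barrier counted from the minimum at the reactant end of the path. On the bonds, the bond orders are of Wiberg's kind, in the IAO basis.

Now walk along the path from the reactant end and keep your eye on H6 and its two distances, one to the carbon and one to the nitrogen. The calculation gives a point to stop at: at 22% of the stretch of the path in which the bonds change the electronic energy at B3LYP-D3(BJ)/def2-SVP in the gas phase is 66.3 kcal/mol above the minimum at the reactant end of the path, with N9-H6 at 1.46 Å (bond order 0.16), C6-H6 at 1.20 Å (0.74).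

Where is the top? According to the calculation, the transition state comes at 46% of the stretch of the path in which the bonds change, and judged by how far the bond changes have come, the transition state is central. How high is it? The calculation finds a barrier of 75.6 kcal/mol in electronic energy above the minimum at the reactant end of the path at B3LYP-D3(BJ)/def2-SVP in the gas phase. With the second functional on the same geometry it finds a barrier of 73.4 kcal/mol in electronic energy above the minimum at the reactant end of the path at ωB97M-V/def2-TZVP//B3LYP-D3(BJ)/def2-SVP in the gas phase.

And the two bonds to H6 at the top? The calculation says that at the transition state, C6-H6 and N9-H6 are about equally far along. Is there any pause along the way? In the calculation, the path has a single stage.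

Past the top, look at the same two distances again, this time close to the product end, and ask where H6 stands with respect to C6 and N9. The calculation shows that at 92% of the stretch of the path in which the bonds change the electronic energy at B3LYP-D3(BJ)/def2-SVP in the gas phase is 55.1 kcal/mol above the minimum at the reactant end of the path, with N9-H6 at 1.05 Å (bond order 0.82), C6-H6 at 1.69 Å (0.06).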